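The structures as drawn, `[N:7]1(Cc2nnn([C@H]3CCCC[C@H]3O)c2)CCC[C@H](C1)C(OCC)=O.c1c(ccc(c1)F)[CH2:5][Br:2]>>CCOC(=O)[C@@H]1CCC[N@+:7](Cc2cn([C@H]3CCCC[C@H]3O)nn2)([CH2:5]c2ccc(F)cc2)C1.[Br-:2]`, put three carbons on N7. Two of them belong to the saturated ring of the substrate, and the third is a methylene carbon that links N7 to a triazole ring. The ester group stands on the ring carbon one atom removed from N7. The triazole carries a cyclohexane ring with a hydroxyl group, several bonds away from N7. In the fluorobenzyl bromide, C5 is a methylene carbon that bears Br2 and a benzene ring, with fluorine at the opposite ring position.

As drawn, the step is a substitution of halide by a tertiary amine. N7-C5 forms and C5-Br2 breaks. In the product N7 bears four carbons and a positive formal charge, and Br2 is bromide.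

How long are these two bonds at the transition state? The calculation finds lengths of 2.07 Å for N7-C5 and 2.56 Å for C5-Br2 in the transition structure. Beside these lengths stand C5-Br2 measuring 1.96 Å at the start of the path and N7-C5 measuring 1.54 Å at the end of the path.

GFN2-xTB supplied both the charges and the Wiberg bond orders. What do the two bonds look like in those terms? The optimised structure carries an N7-C5 bond order of 0.31 in the transition state and a C5-Br2 bond order of 0.48.

Which way does charge move between the partners? In the calculation, the substrate has given up charge at the saddle point, and the fluorobenzyl bromide has taken up charge at the saddle point.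

How high does this saddle point stand? For that question, the scale is gas-phase electronic energy, from the two partners' complex, save where noted. Geometries and energies rest on OrbMol v2, which is a neural network potential. This step has a barrier of 24.7 kcal/mol. The path started from a single initial conformer. The potential imitates ωB97M-V/def2-TZVPD.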